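In `C/[N:7]=[N+:3](\C)[N-:1]C1CC1.C1C[CH:6]=[CH:8]O1>>C[N:7]1[N:3](C)[N:1](C2CC2)[C@@H:6]2CCO[C@H:8]12`, methyl groups sit on N7 and N3 of the three-nitrogen chain, a cyclopropyl group sits on N1, the ring oxygen sits on C8, and a ring methylene sits on C6. The step drawn here, read from left to right, is a 1,3-dipolar cycloaddition of an azimine to an alkene. The azimine is an overall neutral open chain: N3, in the middle, carries the formal positive charge and is double-bonded to N7, while N1 carries the formal negative charge and is singly bonded to N3. The alkene is a five-membered ring of one oxygen and four carbons, with its double bond between C6 and C8 and two methylene groups linking C6 to the oxygen. On the product side, a new bond N7-C8 and a new bond N1-C6 join the two ends of the chain to the two alkene carbons. N7-N3 drops to a single bond, and C8-C6 drops to a single bond. The formal charges on N3 and N1 are gone. The product is a neutral fused bicycle: a new five-membered ring of N7, N3, N1, C6 and C8 shares the C6-C8 bond with the oxygen ring. C6 and C8 are stereocentres, each bearing one hydrogen as drawn. A reaction energy is the difference between the separate, relaxed molecules of the two sides; the geometries come from B3LYP-D3(BJ)/def2-SVP and stay the same at both levels; the comparison is of electronic energies in the gas phase. This step's reaction energy is -28.2 kcal/mol at B3LYP/def2-SVP and -37.8 kcal/mol at B3LYP-D3(BJ)/def2-SVP; that is a shift of -9.6 kcal/mol. In this class, with 232 steps counted, shifts run from -10.9 kcal/mol to -7.8 kcal/mol in eight cases of ten, with a median of -9.4 kcal/mol; among those counted, this step lies inside that span. For a further step of this class, the class's rule gives that step's reaction energy at B3LYP-D3(BJ)/def2-SVP as the one at B3LYP/def2-SVP less 9.4 kcal/mol, give or take 1.6 kcal/mol, as far as that span reaches from the median; such a margin covers the move from one level to the other and says nothing of the error left at the second. Applied to this step, the rule turns -28.2 kcal/mol into -37.6 kcal/mol (less 9.4 kcal/mol), where B3LYP-D3(BJ)/def2-SVP gives -37.8 kcal/mol, a gap of 0.2 kcal/mol, inside the margin.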